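`CCCC(=O)[N:9]1[CH:4]=[CH:2][CH2:8]1`

In the reactant the nitrogen N9 carries a butanoyl group, with the carbonyl carbon of that group bonded straight to N9. N9 has two further neighbours, C4 and C8, and these are linked through C2 into a ring of four atoms. C4 and C2 share the double bond of the ring and carry one hydrogen each. C8 is a methylene group bonded to both N9 and C2. The butanoyl group stands outside the ring and keeps its bonds as drawn. The step is drawn as `CCCC(=O)[N:9]1[CH:4]=[CH:2][CH2:8]1>>CCCC(=O)/[N:9]=[CH:4]/[CH:2]=[CH2:8]`. The step drawn here, read from left to right, is a ring opening of N-acyl-2-azetines to N-acyl-1-azadienes.

Reading the two sides against each other, N9-C8 breaks, so the ring is lost. N9-C4 rises to a double bond, C2-C8 rises to a double bond, and C4-C2 drops to a single bond. The product is an open chain with the butanoyl group still on N9 and a methylene end at C8.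

The saddle point and the minima on both sides of it were optimised at B3LYP-D3(BJ)/def2-SVP, and every other level below is a single point on those geometries. How high does this saddle point stand above the ring, and what number does each level give for it? What does the whole step come to at each level? Here the level is B3LYP-D3(BJ)/def2-SVP in the gas phase, energies are told in electronic energy and a barrier is measured from the reactant at its lowest located minimum, save where something else is named.

For the climb from the ring to the saddle point, the calculation gives a barrier of 36.6 kcal/mol above the reactant at its lowest located minimum, in electronic energy at B3LYP-D3(BJ)/def2-SVP in the gas phase. The first single point keeps the basis set of the optimisation and brings a barrier of 37.2 kcal/mol above the reactant at its lowest located minimum, in electronic energy at B3LYP/def2-SVP//B3LYP-D3(BJ)/def2-SVP in the gas phase. A change of basis set brings a barrier of 34.5 kcal/mol above the reactant at its lowest located minimum, in electronic energy at B3LYP-D3(BJ)/6-31G(d)//B3LYP-D3(BJ)/def2-SVP in the gas phase. A second change of basis set brings a barrier of 33.4 kcal/mol above the reactant at its lowest located minimum, in electronic energy at B3LYP-D3(BJ)/def2-TZVP//B3LYP-D3(BJ)/def2-SVP in the gas phase. A different functional on the original basis set brings a barrier of 42.1 kcal/mol above the reactant at its lowest located minimum, in electronic energy at ωB97X-D/def2-SVP//B3LYP-D3(BJ)/def2-SVP in the gas phase.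

The two minima at the ends of the path give the energy of the whole step. The ring and the open chain are separated by a -12.6 kcal/mol reaction energy between the reactant and the product, each at its lowest located minimum, in electronic energy at B3LYP-D3(BJ)/def2-SVP in the gas phase. The first single point brings a -13.5 kcal/mol reaction energy between the reactant and the product, each at its lowest located minimum, in electronic energy at B3LYP/def2-SVP//B3LYP-D3(BJ)/def2-SVP in the gas phase. The first change of basis set brings a -14.9 kcal/mol reaction energy between the reactant and the product, each at its lowest located minimum, in electronic energy at B3LYP-D3(BJ)/6-31G(d)//B3LYP-D3(BJ)/def2-SVP in the gas phase. The second brings a -16.0 kcal/mol reaction energy between the reactant and the product, each at its lowest located minimum, in electronic energy at B3LYP-D3(BJ)/def2-TZVP//B3LYP-D3(BJ)/def2-SVP in the gas phase. The different functional brings a -7.4 kcal/mol reaction energy between the reactant and the product, each at its lowest located minimum, in electronic energy at ωB97X-D/def2-SVP//B3LYP-D3(BJ)/def2-SVP in the gas phase.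

How far, then, does each barrier stand from that of the geometry's own level? For the first single point, going from B3LYP-D3(BJ)/def2-SVP to B3LYP/def2-SVP//B3LYP-D3(BJ)/def2-SVP, in electronic energy in the gas phase, moves the barrier, counted from the reactant at its lowest located minimum, by 0.6 kcal/mol: the two values count as about the same. For the first change of basis set, going from B3LYP-D3(BJ)/def2-SVP to B3LYP-D3(BJ)/6-31G(d)//B3LYP-D3(BJ)/def2-SVP, in electronic energy in the gas phase, lowers the barrier, counted from the reactant at its lowest located minimum, by 2.1 kcal/mol. For the second, going from B3LYP-D3(BJ)/def2-SVP to B3LYP-D3(BJ)/def2-TZVP//B3LYP-D3(BJ)/def2-SVP, in electronic energy in the gas phase, lowers the barrier, counted from the reactant at its lowest located minimum, by 3.2 kcal/mol. For the different functional, going from B3LYP-D3(BJ)/def2-SVP to ωB97X-D/def2-SVP//B3LYP-D3(BJ)/def2-SVP, in electronic energy in the gas phase, raises the barrier, counted from the reactant at its lowest located minimum, by 5.5 kcal/mol.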